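Question: in the step `O=c1o[cH:7][cH:2][cH:1][cH:6]1.C[C:5](C=O)=[CH2:8]>>C[C@@:5]1(C=O)[C@H:6]2C(=O)O[C@H:7]([CH:2]=[CH:1]2)[CH2:8]1`, which bonds are made and which are lost, and what lies between its two sides?

In `O=c1[cH:6][cH:1][cH:2][cH:7]o1`, C6 carries one hydrogen and stands next to the ring carbonyl carbon, while C7 carries one hydrogen and is bonded to the ring oxygen. In `[CH2:8]=[C:5](C)C=O`, C5 bears a methyl group and a formyl group, and C8 is a bare methylene end. The step drawn here, read from left to right, is a Diels-Alder reaction of a 2-pyrone with an alkene.

The left side holds two separate molecules, the six-membered pyrone ring and the open-chain alkene; the right side holds one molecule, the bridged bicyclic compound `C[C@:5]1(C=O)[CH2:8][C@H:7]2[CH:2]=[CH:1][C@@H:6]1C(=O)O2`. Two bonds form: C6-C5 and C7-C8. As drawn, no bond breaks. In the alkene, C5-C8 drops to a single bond. In the pyrone ring, C6-C1 drops to a single bond, C2-C7 drops to a single bond, and C1-C2 rises to a double bond. The new bonds close a ring of six carbons, C5, C6, C1, C2, C7 and C8, and a second new ring of six atoms passes through the ring oxygen and the carbonyl carbon. In the product, C5, C6 and C7 are stereocentres, each drawn with a defined configuration, and C8 is a methylene group between C5 and C7.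

Throughout this class two molecules become one; a single level serves throughout, B3LYP-D3(BJ)/def2-SVP in the gas phase, for geometries and harmonic frequencies too; each reaction energy is the difference between the separate, relaxed molecules of the two sides: what the product side has, less what the reactant side has; 298.15 K, every species an ideal gas at 1 atm. A correction of +18.3 kcal/mol leads from this step's reaction energy of -21.3 kcal/mol in electronic energy to -3.0 kcal/mol in free energy. By itself the entropy term is +15.2 kcal/mol: of two molecules' translation and rotation only one molecule's is left in the product; the remaining +3.1 kcal/mol of the correction comes from zero-point energy and thermal enthalpy. Across all classes, over 22,021 computed steps in which two molecules become one (none larger than 28 non-hydrogen atoms), the corrections have their median at +18.1 kcal/mol; +16.1 kcal/mol to +19.7 kcal/mol holds four in five; so a step of no known class is estimated by its electronic reaction energy plus 18.1 kcal/mol, with 2.0 kcal/mol as the margin. The margin is too narrow for some kinds of joining, though, whose correction is only about 15 kcal/mol. Set apart as this class, 317 counted steps show a median correction of +18.8 kcal/mol, with +18.1 kcal/mol to +19.5 kcal/mol for four in five; the step told here stands inside that range. The class's rule gives a further step's reaction energy in free energy as its electronic reaction energy plus 18.8 kcal/mol, give or take 0.7 kcal/mol, that range's farthest reach from its median; what the margin covers is the correction's spread, not the error of a reaction energy. On this step the coarser rule gives -3.2 kcal/mol against -3.0 kcal/mol computed: 0.2 kcal/mol apart, inside the coarser rule's margin of 2.0 kcal/mol. With the class's median instead, -21.3 kcal/mol plus 18.8 kcal/mol makes -2.5 kcal/mol, 0.5 kcal/mol away from the computed -3.0 kcal/mol, inside the class's margin of 0.7 kcal/mol; here the coarser rule comes nearer.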